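Which atoms of `[H]/N=C(\C)N=C=O` can take up the two hydrogens of a hydrogen molecule, and how high is the barrier for each choice?

Start with what the two channels share. Both have the same two reactants, drawn here with the reacting atoms numbered: `[H]/[N:8]=[C:1](\C)[N:5]=[C:7]=O` and `[H][H]`. Read the chain atom by atom. C1 carries the methyl group, a double bond to N8 and a single bond to N5; N8 carries one hydrogen; N5 has a double bond to C7; and C7 has a double bond to oxygen. In both channels Ha-Hb breaks and C7-Hb forms, so C7 carries Hb in both products. Each product side is one molecule.

The fork lies at Ha. Channel 1 is `[H]/N=C(\C)[N:5]=[C:7]=O.[H][H]>>[H]/N=C(\C)[NH:5][CH:7]=O`. Here N5-Ha forms, and N5-C7 drops to a single bond. The product is `[H]/N=C(\C)[NH:5][CH:7]=O`, and at the transition state the reacting atoms N5, C7, Hb and Ha form a ring of four atoms.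

Channel 2 is `[H]/[N:8]=[C:1](\C)[N:5]=[C:7]=O.[H][H]>>C/[C:1](=[N:5]/[CH:7]=O)[NH2:8]`. Here the partner of Ha is the other nitrogen: N8-Ha forms. Three further bonds are redrawn: C1-N8 drops to a single bond, C1-N5 rises to a double bond, and C7-N5 drops to a single bond. The product is `C/[C:1]([NH2:8])=[N:5]/[CH:7]=O`, and at the transition state the reacting atoms N8, C1, N5, C7, Hb and Ha form a ring of six atoms.

That leaves three questions. What do the two saddle points look like? How high is each barrier? And where do the two transition states differ, in their lengths and in their charges?

Charges are IAO charges and bond orders are Wiberg bond orders in the IAO basis, at B3LYP-D3(BJ)/def2-SVP on the data set's geometries.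

Take channel 1 first. Its ring of four atoms holds C7-Hb at 1.49 Å and N5-Ha at 1.39 Å and Ha-Hb at 0.99 Å at the transition state of channel 1. How does the breaking bond stand beside the two forming ones? Ha-Hb is further along than C7-Hb at the transition state of channel 1, and Ha-Hb is further along than N5-Ha at the transition state of channel 1.

Now channel 2. Its ring of six atoms holds C7-Hb at 1.61 Å and N8-Ha at 1.40 Å and Ha-Hb at 0.93 Å at the transition state of channel 2. And where does each saddle point stand between its reactants and its product? In the calculation, the transition state is central in both channels.

Now the heights.

Energies are given in electronic energy at B3LYP-D3/TZVP in the gas phase, unless something else is named, and a barrier is counted from the separate reactants, each as the data set optimised it on its own.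

The energies are the RGD1 data set's own, at B3LYP-D3/TZVP; the set assigned each saddle point to its reaction with a trained classifier and reports no path followed from any of them at a DFT level; bond orders and charges are ours, at B3LYP-D3(BJ)/def2-SVP on the data set's geometries.

Put the two channels side by side: going from channel 1 to channel 2 lowers the barrier in electronic energy at B3LYP-D3/TZVP in the gas phase (above the separate reactants, each as the data set optimised it on its own) by 34.8 kcal/mol, from 60.8 kcal/mol to 26.0 kcal/mol. Both channels share their reactants, and channel 2 has the lower barrier of the two channels told here.

What of the two products? Here the calculation has this comparison: the reaction energy in electronic energy at B3LYP-D3/TZVP in the gas phase (between the molecules of the two sides, each as the data set optimised it on its own) on channel 1, -25.3 kcal/mol, is higher than that on channel 2, -27.4 kcal/mol.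

Back to the saddle points, one question at a time. How long is C7-Hb in each? C7-Hb at the transition state of channel 2, 1.61 Å, is longer than that bond at the transition state of channel 1, 1.49 Å. And Ha-Hb, the bond that breaks in both? Ha-Hb at the transition state of channel 1, 0.99 Å, is longer than that bond at the transition state of channel 2, 0.93 Å.

How is charge spread over the reacting atoms? Begin with the hydrogen that bonds to carbon: the charge on Hb at the transition state of channel 1, -0.08 e, is more positive than that at the transition state of channel 2, -0.12 e. The carbon that both channels share shows C7 with a charge of 0.45 e at the transition state of channel 1 beside C7 with a charge of 0.47 e at the transition state of channel 2. The nitrogen that bonds to Ha shows N5 with a charge of -0.38 e at the transition state of channel 1 beside N8 with a charge of -0.43 e at the transition state of channel 2. That leaves the hydrogen that bonds to nitrogen: the charge on Ha at the transition state of channel 2, 0.15 e, is more negative than that at the transition state of channel 1, 0.26 e.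

Does the charge on Ha go along with the barrier here?

In this pair the lower barrier in electronic energy at B3LYP-D3/TZVP in the gas phase goes with the less positive charge on Ha at the transition state.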